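I look at `[H]/N=C(\[C:7](C)=[N:6]\[H])[C:9](C)([OH:2])[CH3:8]` and at `[H]/N=C(\[C:7](C)([NH2:6])[CH3:8])[C:9](C)=[O:2]`, and I begin where the forecaster began. The forecaster thought of a neutral shift of a methyl group paired with a proton transfer. It reasoned that no acid and no base would help, so that the molecule should carry all the charge reorganisation itself.

Let me fix the bonds for myself. In the reactant, C9 bears the hydroxyl group, O2 with H2, and the methyl carbon C8. C7 is doubly bonded to N6. In the product, C8 is bonded to C7, and the former H2 is bonded to N6. So C7-C8 forms. N6-H2 forms. C8-C9 breaks. O2-H2 breaks. C9-O2 rises to a double bond. C7-N6 drops to a single bond. The reacting atoms make a ring of six at the saddle point. That is the bookkeeping. I commit to it.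

Now the forecaster's weighing. The forecaster judged that the proton transfer would be the easier part. It reasoned that the methyl shift should be the expensive part, since the migrating carbon would need partial bonds to two centres. The forecaster thought methyl a poor migrating group. It reasoned that the neighbouring imine group would give little help to C9 as the methyl group leaves. From this the forecaster expected a high barrier.

On the look of the saddle point, the forecaster pictured the methyl group roughly in the middle between its two carbons and the proton shared between oxygen and nitrogen. It therefore expected a central transition state. The forecaster reasoned that the nitrogen would become a good acceptor only as the methyl shift develops. So the proton should sit closer to O2 than to N6, and the nitrogen-hydrogen distance was expected to be the longer of the two.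

Now the geometry. I ask where the four atoms pairs stand. The saddle point shows C7-C8 at 2.63 Å and N6-H2 at 1.07 Å and C8-C9 at 2.23 Å and O2-H2 at 1.58 Å at the transition state. The forecaster pictured the methyl group roughly in the middle, but it sits closer to C9 than to C7. I note the proton's two distances and the methyl carbon's two distances, and I go on.

How much bonding is there in each contact? One remark on the terms: the charges are IAO charges and the bond orders are of Wiberg's kind, in the IAO basis, at B3LYP-D3(BJ)/def2-SVP on the data set's geometries. For the proton, the calculation gives N6-H2 with a bond order of 0.71 at the transition state and O2-H2 with a bond order of 0.18. For the methyl carbon: the bond order of C7-C8 at the transition state, 0.14, is smaller than that of N6-H2, 0.71. The bond that it leaves comes out as C8-C9 with a bond order of 0.32 at the transition state. The two skeletal bonds come next, and the calculation gives C9-O2 with a bond order of 1.51 and C7-N6 with a bond order of 1.57.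

How far has each bond changed? On the proton's pair: N6-H2 stands at 77% of its change in bond order, and O2-H2 stands at 81% of its change in bond order. The calculation's own comparison of them: O2-H2 and N6-H2 are about equally far along at the transition state. On the methyl carbon's pair: C7-C8 stands at 14% of its change in bond order at the transition state, and C8-C9 stands at 67% of its change in bond order. Within that pair, at the transition state, C8-C9 is further along than C7-C8. Over all four, the four forming and breaking bonds have made 60% of their change in bond order on average at the transition state. The calculation also gives a synchronicity of 0.75 at the transition state.

Where does the charge sit? The calculation puts a charge of -0.54 e on C8 at the transition state and a charge of 0.33 e on C9. On the heteroatom side I find a charge of -0.53 e on O2, a charge of 0.30 e on H2 and a charge of -0.35 e on N6.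

Now I need energies, and a convention for them: what follows is electronic energy at B3LYP-D3/TZVP in the gas phase wherever nothing else is named, with each barrier counted from the reactant as the data set optimised it on its own. The saddle point and the energies, at B3LYP-D3/TZVP, come from the RGD1 data set, which assigned the saddle point to this reaction with a trained classifier and reports no path followed from it at a DFT level; ours, on the data set's geometries, are the bond orders and charges, at B3LYP-D3(BJ)/def2-SVP. The climb comes out as a 49.9 kcal/mol barrier in electronic energy at B3LYP-D3/TZVP in the gas phase (above the reactant as the data set optimised it on its own). Between the two sides the calculation gives a reaction energy of -7.3 kcal/mol in electronic energy at B3LYP-D3/TZVP in the gas phase (between the molecules of the two sides, each as the data set optimised it on its own). For the way back it gives a 57.1 kcal/mol reverse barrier in electronic energy at B3LYP-D3/TZVP in the gas phase (above the product as the data set optimised it on its own).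

I go through the items one by one. On the barrier: the blind forecast of 42.0 kcal/mol for the barrier in electronic energy at B3LYP-D3/TZVP in the gas phase (above the reactant as the data set optimised it on its own) lies 7.9 kcal/mol under the calculated value. On the place of the saddle point: the blind forecast that the transition state would be central holds: the transition state is central. On the bond to nitrogen: the blind forecast of 1.30 Å for N6-H2 at the transition state is 0.23 Å longer than the calculated value. On the bond to oxygen: the forecast of 1.20 Å for O2-H2 is 0.38 Å shorter than the calculated value.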